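`Fc1ccc(/[CH:3]=[CH:4]\[CH2:9][O:6][C:8](C(F)(F)F)=[NH:2])cc1`

Look at the drawing with me and start with what sits on the reacting atoms: C8 carries a trifluoromethyl group, C3 carries a para-fluorophenyl ring, and here is the step as drawn: `Fc1ccc(/[CH:3]=[CH:4]\[CH2:9][O:6][C:8](C(F)(F)F)=[NH:2])cc1>>Fc1ccc([C@H:3]([NH:2][C:8](C(F)(F)F)=[O:6])[CH:4]=[CH2:9])cc1`.

The step drawn here, read from left to right, is a [3,3]-sigmatropic rearrangement of an allylic imidate to an amide (the Overman type).

What do you have on the left? An imidate. C8 is double-bonded to N2, which bears one hydrogen, and single-bonded to O6. From O6 the chain runs to C9, a methylene carbon, and on to C4, which bears one hydrogen. C4 and C3 share the carbon-carbon double bond, drawn Z: the ring on C3 and C9 on C4 stand on the same side of it. C3 also bears one hydrogen.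

And on the right? An amide, whose nitrogen N2 carries one hydrogen and is bonded to C3. C3 now has four different groups around it: hydrogen, N2, the para-fluorophenyl ring and C4. The drawing gives that carbon a defined configuration, whereas on the left it had none to give. C4 and C9 now make up a vinyl group, with C9 as its methylene end.

Which bonds are new, and which are gone? N2-C3 forms, and O6-C9 breaks. What about the bonds in between? C8-O6 rises to a double bond, and N2-C8 drops to a single bond. On the carbon side, C9-C4 rises to a double bond, and C4-C3 drops to a single bond.

By reaction energy is meant the difference between the reactant and the product, each at its lowest located minimum; one set of geometries, optimised at B3LYP-D3(BJ)/def2-SVP, serves both levels; the comparison is of electronic energies in the gas phase.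

From B3LYP-D3(BJ)/def2-SVP to ωB97M-V/def2-TZVP this step's reaction energy goes from -15.8 kcal/mol to -15.3 kcal/mol; that is a shift of +0.5 kcal/mol.

Among the 279 steps counted for this class, the shift has a median of +2.6 kcal/mol, eight of ten from +0.6 kcal/mol to +4.7 kcal/mol; this step, one of those counted, lies under that span.

With a further step of this class in hand, its reaction energy at B3LYP-D3(BJ)/def2-SVP plus 2.6 kcal/mol stands for the one at ωB97M-V/def2-TZVP, give or take 2.1 kcal/mol, that span's farthest reach from its median; the margin tells how well the one level can stand in for the other in this class, not how accurate either is.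

This step by the rule: -15.8 kcal/mol plus 2.6 kcal/mol comes to -13.2 kcal/mol; the calculation at ωB97M-V/def2-TZVP has -15.3 kcal/mol, 2.1 kcal/mol away, inside the margin; a step beyond the span's end nearer the median can still lie inside the margin, which is the span's longer side.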